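Let us put the step on the board and read it slowly: `N#C[C:7]#[N+:2][N-:5][C:1](C(F)(F)F)=[CH2:3]>>N#C[C:7]1=[N:2][N:5]=[C:1](C(F)(F)F)[CH2:3]1`. We start with what sits where. C7 carries the cyano group and is triply bonded to N2, which bears a formal positive charge. N5, next along the chain, bears a formal negative charge and links N2 to C1. C1 carries the trifluoromethyl group and is doubly bonded to C3, a methylene end with two hydrogens and no other substituent. So the two carbons at the ends of this chain of five atoms, C7 and C3, are the ones that have to meet. As drawn, from left to right, this step is a 1,5-electrocyclisation of an N-vinyl nitrile imine.

Now the bookkeeping, straight from the drawing. One bond forms, C7-C3, and no bond breaks. The product holds a five-membered ring. The cyano group stays on C7 and the trifluoromethyl group stays on C1, so each of them ends up directly on a ring atom. The rest of the change is a shift of multiple bonds: C7-N2 goes from triple to double, N5-C1 rises to a double bond, and C1-C3 drops to a single bond.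

We want numbers for all of this. By bond order is meant the Wiberg bond order in the IAO basis, by charge the IAO charge, at B3LYP-D3(BJ)/def2-SVP. How far has the new bond come at the top of the path? How far have the bonds along the chain moved by then? Where does that point lie between reactant and product? And does either end carbon hand electrons to the other as they approach?

The optimised structure at the top has C7-C3 measuring 2.36 Å at the transition state, to be set against C7-C3 measuring 1.50 Å at the product end of the path. In bond order, we read C7-C3 with a bond order of 0.33 at the transition state. C7-C3 has made 28% of its change in bond order. Along the chain, the same structure has C7-N2 with a bond order of 1.92 and N5-N2 with a bond order of 1.40. Around C1 we find N5-C1 with a bond order of 1.32 and C1-C3 with a bond order of 1.53. This is an early transition state.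

On the electrons, we place each end carbon beside itself. For the carbon bearing the cyano group we have C7 with a charge of 0.02 e at the reactant end of the path and C7 with a charge of 0.03 e at the transition state. For the methylene end we have C3 with a charge of -0.32 e at the reactant end of the path and C3 with a charge of -0.31 e at the transition state.

What remains is the shape of the path and its energy. The path runs in one stage. Unless something else is named, an energy here is an enthalpy at ωB97M-V/def2-TZVP on geometries from B3LYP-D3(BJ)/def2-SVP in the gas phase and a barrier is counted from the minimum at the reactant end of the path. The climb comes out as a barrier that comes to 13.8 kcal/mol above the minimum at the reactant end of the path, in enthalpy at ωB97M-V/def2-TZVP//B3LYP-D3(BJ)/def2-SVP in the gas phase. The step ends with a -49.6 kcal/mol reaction energy between the minima at the two ends of the path, in enthalpy at ωB97M-V/def2-TZVP//B3LYP-D3(BJ)/def2-SVP in the gas phase.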